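Notes to self, starting with the groups at the reacting atoms: `[CH:8]#[N+:9][CH2-:6].CC(=O)OCC[C:5]#[CH:4]>>CC(=O)OCC[C:5]1=[CH:4][CH2:6][N:9]=[CH:8]1`. As drawn, from left to right, this step is a 1,3-dipolar cycloaddition of a nitrile ylide to an alkyne. In the ylide, C8 carries one hydrogen and is triple-bonded to N9, which bears the formal positive charge. C6 is a methylene end with the formal negative charge, singly bonded to N9. The three atoms C8, N9 and C6 form a chain with carbon at both ends. In the alkyne, C4 is the terminal carbon and carries one hydrogen. C5 carries the substituent, a chain of two methylene groups that ends at the oxygen of an acetate ester. Two bonds form. C8-C5 joins the hydrogen-bearing end of the ylide to the substituted alkyne carbon, and C6-C4 joins the methylene end to the terminal alkyne carbon. The product has a five-membered ring containing one nitrogen. C5-C4 is drawn there as a double bond, where the alkyne has a triple bond. N9 is neutral in the product and doubly bonded to C8. A barrier is counted from the separated molecules; barriers are told in electronic energy, at B3LYP-D3(BJ)/def2-SVP; nothing was optimised in a solvent model: the gas-phase geometries are kept, and the energy in such a model is computed on them as they are. For this step a barrier of 6.9 kcal/mol in the gas phase stands beside one of 8.8 kcal/mol in a conductor-like polarizable continuum model of acetonitrile; that makes a shift of +1.9 kcal/mol. Taking the 305 counted steps of the class together, the same change of medium shifts the barrier by +1.8 kcal/mol in the median, and by +1.1 kcal/mol to +2.6 kcal/mol in eight of ten; this step is one of the counted; it lies within that span. If a further step of this class is in question, the estimate of the barrier in the conductor-like model of acetonitrile is the value in the gas phase plus 1.8 kcal/mol, in most cases within 0.8 kcal/mol, the span's greatest distance from the median; no error of a continuum model is in that margin, only the spread of the shift. Taking this step as the case, 6.9 kcal/mol plus 1.8 kcal/mol is 8.7 kcal/mol, while the conductor-like model of acetonitrile gives 8.8 kcal/mol; the two lie 0.1 kcal/mol apart, inside the margin; without the 1.8 kcal/mol of the rule the gap is 1.9 kcal/mol.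

How often such an estimate holds was counted on some computed cases of the class; for further cases it may hold less often.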